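In `[H]/[N:4]=[CH:1]/N=C.C#[C:9][CH:2](C)[OH:6]>>C[CH:2]=[O:6].C#[C:9][CH:1](N=C)[NH2:4]`, C1 carries one hydrogen and a second nitrogen, which is double-bonded to a methylene end; N4 carries one hydrogen of its own; and C2 carries a methyl group, one hydrogen, the hydroxyl oxygen O6 and an ethynyl group attached through C9. A class here gathers steps in which the same bonds change; in this step a carbon-carbon bond forms, a hydrogen-nitrogen bond forms, a carbon-carbon bond breaks, a hydrogen-oxygen bond breaks, a carbon-oxygen single bond becomes a double bond and a carbon-nitrogen double bond becomes a single bond; its fellow members are steps that start from two molecules, from a public data set, recomputed here. The sorting looks at the changing bonds and at which of them share an atom, at nothing beyond in the molecules; the members hold up to 10 non-hydrogen atoms. The left-hand molecule, `[H]/[N:4]=[CH:1]/N=C`, holds two carbon-nitrogen double bonds linked through the unlabelled nitrogen, and the reacting one is C1-N4. The right-hand molecule, `C#[C:9][CH:2](C)[OH:6]`, is a secondary propargylic alcohol: H6 is the hydroxyl hydrogen on O6, and C9 is the inner carbon of the carbon-carbon triple bond. Both molecules are neutral as drawn. The ethynyl group changes its carbon: C2-C9 breaks, and the new bond C9-C1 forms. H6 changes its partner: O6-H6 breaks, and the new bond H6-N4 forms. C2-O6 rises to a double bond, and C1-N4 drops to a single bond. The reacting atoms C1, N4, H6, O6, C2 and C9 form a ring of six atoms at the saddle point. One product is the aldehyde `C[CH:2]=[O:6]`, with its new carbonyl group at C2. In the other, `C#[C:9][CH:1]([NH2:4])N=C`, C1 now bears the ethynyl group and an amino group made up of N4 and two hydrogens. In this class two molecules meet at the saddle point; its barriers here are measured from the separated molecules, at B3LYP-D3(BJ)/def2-SVP, on that level's own geometries and harmonic frequencies, each gas ideal at 1 atm, 298.15 K. A Gibbs free energy of activation adds to the electronic barrier the changes in zero-point energy, thermal enthalpy and, times minus the temperature, entropy. +10.8 kcal/mol: that is the correction of this step, whose barrier is 32.1 kcal/mol in electronic energy and 42.9 kcal/mol in free energy. Two molecules become one unit at the saddle point, so free motion turns into vibration: the entropy term alone comes to +11.7 kcal/mol. Among 129 steps of this class the correction runs from +9.9 kcal/mol to +12.4 kcal/mol in four cases of five, with +11.1 kcal/mol as its median; the step told here lies inside that range. An estimate for a further step of the class: its electronic barrier and 11.1 kcal/mol on top, give or take 1.3 kcal/mol; at least four counted steps in five bear that out. On this step the rule predicts 43.2 kcal/mol, the calculation finds 42.9 kcal/mol, 0.3 kcal/mol away, inside the margin. On the same geometries the more reliable ωB97M-V/def2-TZVP gives this step an electronic barrier of 41.6 kcal/mol.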